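`[n:6]1c(CC)c2S(=O)(=O)NC(C)=[N:1][c:8]2[n:7]1-[c:2]1[c:5](cc(c[c:3]1Cl)Cl)[Cl:4]`
`c1(cc(-c2cc3n[n:9][c:13](-[c:14]4[c:16](Cl)ccc[cH:10]4)[n:12]3[cH:11]c2)c(c(c1)F)C)C(NC1CC1)=O`

The moving part is a single bond between aromatic rings: N7-C2 in `[n:6]1c(CC)c2S(=O)(=O)NC(C)=[N:1][c:8]2[n:7]1-[c:2]1[c:5](cc(c[c:3]1Cl)Cl)[Cl:4]`, case A, and C13-C14 in `c1(cc(-c2cc3n[n:9][c:13](-[c:14]4[c:16](Cl)ccc[cH:10]4)[n:12]3[cH:11]c2)c(c(c1)F)C)C(NC1CC1)=O`, case B. Each shows a turn about the bond linking two aromatic rings, through the flat form. Each bond has a benzene ring on one side and, on the other, a five-membered aromatic ring fused to a six-membered ring. Geometries and energies rest on a neural network potential, OrbMol v2. The drawings part at the bond itself: in case A a ring nitrogen carries the benzene ring, and in case B a ring carbon does. The fused partners differ as well: the six-membered ring of case A holds a sulfur bearing oxygens, and that of case B shares N12 with the five-membered ring. Around N7-C2 of case A, C3 bears a chlorine, C5 bears a chlorine, C8 belongs to a fused ring and N6 is bare. Which atoms meet as the rings pass? At the saddle point C8 of case A faces C5 and N6 faces C3. The twist about N7-C2 of case A reads 5° at the saddle point, against about 80° in the form it leaves and about 80° in the form it reaches. On the edge where C8 of case A faces C5, the closest contact at the saddle point is N1···Cl4 at 2.79 Å. The potential approximates ωB97M-V in def2-TZVPD. The second drawing has a further benzene ring on its six-membered ring, carrying a methyl group, a fluorine and an amide with a cyclopropyl group. Around C13-C14 of case B, N12 belongs to a fused ring, N9 is bare, C16 bears a chlorine and C10 bears a hydrogen. In the flat form of case B N12 lines up with C10, and N9 with C16. The angle between the two ring planes of case B moves from about 65° through 0° in the transition state to about 70°. Where N12 of case B passes C10, the nearest approach is H11···H10 at 1.69 Å. Does the passage cost more where chlorines flank the benzene ring on both edges, or where a chlorine and a hydrogen do? Gas-phase electronic energy is meant, measured from the first minimum. The calculation returns a barrier of 30.7 kcal/mol for case A and a barrier of 8.8 kcal/mol for case B. A single starting conformer stands behind each barrier. The end of case A lies at 0.1 kcal/mol against the start, which counts as level. Each molecule has one located saddle point here, and others may exist. End minus start of case B comes to 0.0 kcal/mol, and the two count as level. Case B passes over a barrier 21.9 kcal/mol lower than that of case A. Away from the moving part, case A carries an ethyl group, a methyl group and a chlorine opposite C2, and case B carries its amide. These are different molecules, so a gap in barrier need not come from the axis alone.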